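Take the six-membered ring on the left of `CC(C)C[C:6]1=[C:5](C)[CH2:3][CH:2]=[CH:7][CH2:11]1>>CC(C)C[c:6]1[c:5](C)[cH:3][cH:2][cH:7][cH:11]1.[H][H]`: an isobutyl group sits on C6 and a methyl group on C5, the two ends of one ring double bond. The step drawn here, read from left to right, is a loss of dihydrogen from a cyclohexa-1,4-diene to an arene. The other ring double bond joins C2 and C7, and each of these carbons carries one hydrogen. Between the two double bonds stand two methylene carbons: C3, bonded to C5 and C2, and C11, bonded to C6 and C7. These two carbons are three bonds apart whichever way round the ring one counts. Each gives up one hydrogen: H11-C11 breaks, C3-H3 breaks, and H11-H3 forms as the new bond of the dihydrogen. C11-C6, C11-C7, C5-C3 and C3-C2 are drawn single in the diene, and each gains double-bond character in the arene. C6-C5 and C2-C7, drawn double in the diene, end as bonds of the same six-membered arene ring. A barrier is counted from the reactant at its lowest located minimum; no structure was relaxed in a solvent model: each such model acts on the gas-phase geometries as they are; the level is B3LYP-D3(BJ)/def2-SVP throughout, and the kind of energy is electronic. The barrier of this step is 45.3 kcal/mol in the gas phase, 45.1 kcal/mol in a conductor-like polarizable continuum model of toluene: a change of -0.2 kcal/mol. With 117 steps of this class counted, the median shift of the barrier is -0.2 kcal/mol; eight of ten lie between -0.3 kcal/mol and -0.1 kcal/mol; this step, itself counted, lies within that span. Where a further step of this class comes in, the estimate of the barrier in the conductor-like model of toluene is the value in the gas phase less 0.2 kcal/mol, in most cases within 0.1 kcal/mol, the farthest that the span runs from its median; the margin tells how well the one medium's barrier can stand in for the other's, nothing on the continuum model's accuracy. For the step at hand, 45.3 kcal/mol less 0.2 kcal/mol gives 45.1 kcal/mol, the very value computed in the conductor-like model of toluene, to the tenth; with nothing taken off the gap would be 0.2 kcal/mol.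

How often such an estimate holds was counted on some computed cases of the class; for further cases it may hold less often.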